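`CC/[CH:6]=[N+:2](/C)[O-:9].C/[CH:5]=[CH:8]/C`

Let us write down what stays put on the board. Both reactions start from the same molecule, `CC/[CH:6]=[N+:2](/C)[O-:9]`, with C6 double-bonded to the positively charged N2, and N2 carrying the negatively charged O9. Both use an alkene whose C8 carries a methyl group, and in both the new bonds are C6-C5 and O9-C8, which close a ring of five atoms: C6, N2, O9, C8 and C5. Written out, the two reactions are `CC/[CH:6]=[N+:2](/C)[O-:9].C/[CH:5]=[CH:8]/C>>CC[C@H:6]1[N:2](C)[O:9][C@@H:8](C)[C@@H:5]1C` and `CC/[CH:6]=[N+:2](/C)[O-:9].CS(=O)(=O)/[CH:5]=[CH:8]/C>>CC[C@H:6]1[N:2](C)[O:9][C@@H:8](C)[C@@H:5]1S(C)(=O)=O`.

What differs is one group on C5. The methyl member has a methyl group there, and the methylsulfonyl member has a methylsulfonyl group there, with sulfur bonded directly to C5. That puts the change on a reacting atom: C5 is the carbon that takes the new bond C6-C5, and its neighbour C8 takes the new bond O9-C8. We leave two questions open on the board. What happens to the barrier when this one group is swapped? And at the transition state, what happens to each of the two new bonds, the one at C5 and the one at its neighbour?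

Energies come in now. What follows is electronic energy at ωB97M-V/def2-TZVP on geometries from B3LYP-D3(BJ)/def2-SVP in the gas phase, with each barrier counted from the separated molecules, wherever nothing else is named. In the calculation, going from the methyl member to the methylsulfonyl member lowers the barrier in electronic energy above the separated molecules at ωB97M-V/def2-TZVP//B3LYP-D3(BJ)/def2-SVP in the gas phase by 12.0 kcal/mol, from 16.5 kcal/mol to 4.5 kcal/mol.

Now we draw the two transition states next to each other. The group sits on C5. The bond to ask about next is C6-C5, the one that ends on that carbon. C6-C5 at the transition state of the methyl member, 2.16 Å, is shorter than that bond at the transition state of the methylsulfonyl member, 2.22 Å. Length is one measure and bond order another. By bond order is meant the Wiberg bond order in the IAO basis, at B3LYP-D3(BJ)/def2-SVP. On that count, the share of its change in bond order that C6-C5 has made at the transition state of the methyl member, 41%, and that at the transition state of the methylsulfonyl member, 38%, are about the same.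

Then O9-C8, one atom along from the group. O9-C8 at the transition state of the methyl member, 2.15 Å, is longer than that bond at the transition state of the methylsulfonyl member, 1.96 Å. For its bond order, the share of its change in bond order that O9-C8 has made at the transition state of the methylsulfonyl member, 45%, is larger than that at the transition state of the methyl member, 35%.

Where does each saddle point stand along its own path? The transition state of the methyl member is early, and the transition state of the methylsulfonyl member is central.

And where does each step end, with the ring closed? The reaction energy in electronic energy between the separate, relaxed molecules of the two sides at ωB97M-V/def2-TZVP//B3LYP-D3(BJ)/def2-SVP in the gas phase for the methylsulfonyl member, -36.1 kcal/mol, is lower than that for the methyl member, -33.0 kcal/mol.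

The geometry calculation carries barriers of its own, and we write them beside the others: the barrier in electronic energy above the separated molecules at B3LYP-D3(BJ)/def2-SVP in the gas phase for the methyl member, 11.2 kcal/mol, is higher than that for the methylsulfonyl member, -3.0 kcal/mol.

Does the O9-C8 distance at the transition state go along with the barrier here?

In this pair the lower barrier in electronic energy above the separated molecules at ωB97M-V/def2-TZVP//B3LYP-D3(BJ)/def2-SVP in the gas phase goes with the shorter O9-C8 distance at the transition state.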